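In the step `C/[CH:9]=[CH:6]/C=[C:5](/O)[O:3]N>>C[CH:9]([O:3]N)[CH:6]1C=[C:5]1O`, C9 carries a methyl group and a hydrogen, C6 carries a hydrogen and an unlabelled carbon, and C5 carries a hydroxyl group and O3, which in turn bears an amino group. A carbon-carbon bond forms, a carbon-oxygen bond forms, a carbon-oxygen bond breaks and a carbon-carbon double bond becomes a single bond: this pattern the step shares with the other members of its class, steps that start from one molecule, all from a public data set, all recomputed alike. In the steps of one class the same bonds change and the same ones share an atom; the members have at most 10 non-hydrogen atoms. The reactant is a single open chain of five carbon atoms with two carbon-carbon double bonds, one between C9 and C6 and one between the unlabelled carbon and C5. Both oxygens of the molecule stand on C5, at one end of the chain, and the methyl group forms the other end. O3 changes its carbon partner: C5-O3 breaks and C9-O3 forms. C5-C6 forms as well, and C6-C9 drops to a single bond. At the saddle point the reacting atoms C5, C6, C9 and O3 form a ring of four atoms. The product has a three-membered carbon ring of C5, C6 and the unlabelled carbon, with its double bond running to C5. In it C5 bears the hydroxyl group, C6 bears a hydrogen and C9, and C9 bears the methyl group, a hydrogen and O3 with its amino group. Barriers from the minimum at the reactant end of the path, in electronic energy, in the gas phase, on geometries optimised at B3LYP-D3(BJ)/def2-SVP. This step's barrier reads 98.2 kcal/mol at M06-2X/def2-TZVP and 96.4 kcal/mol at ωB97M-V/def2-TZVP, a move by -1.8 kcal/mol. Over 125 steps of the class, computed alike, that change has a median of -2.7 kcal/mol; its middle eight tenths run from -3.8 kcal/mol to -1.8 kcal/mol: this step lies at the upper edge of that span. For a next step computed alike expect the barrier at ωB97M-V/def2-TZVP within 1.1 kcal/mol of its barrier at M06-2X/def2-TZVP plus the class's median: in the class itself that held for eight of ten or more of the steps. If nothing is added, this step's barrier at M06-2X/def2-TZVP is 1.8 kcal/mol off the one at ωB97M-V/def2-TZVP; the class's median added gives a sum of 95.5 kcal/mol, 0.9 kcal/mol away: within the allowance. This step is one of the 125 steps counted.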